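How high is the barrier for the breakup of this oxygen-bridged bicycle, and how does the number change with the starting point and the level of theory?

In `N#C[C:3]1=[C:4](c2cc(F)cc(F)c2)[C@H:5]2[CH:6]=[CH:8][C@@H:7]1O2` the cyano group sits on C3 and the difluorophenyl ring on C4, and these two atoms share a double bond. Next to them stand C7 and C5, the two ring carbons that carry the oxygen bridge and one hydrogen each: C7 is bonded to C3, and C5 is bonded to C4. A second double bond joins C6 to C8, and these two atoms form the other bridge between C5 and C7. The reaction as drawn is `N#C[C:3]1=[C:4](c2cc(F)cc(F)c2)[C@@H:5]2O[C@H:7]1[CH:8]=[CH:6]2>>N#C[C:3]#[C:4]c1cc(F)cc(F)c1.o1[cH:5][cH:6][cH:8][cH:7]1`.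

As drawn, from left to right, this step is a retro-Diels-Alder loss of an alkyne from a 7-oxanorbornadiene to a furan.

C5-C4 and C7-C3 break. C3 and C4 end up triply bonded in the alkyne, while C5, C6, C8 and C7 stay with the oxygen in the furan ring.

The forecaster reasoned that two sigma bonds would be traded for two extra pi bonds, and that the aromatic gain of the furan would recover much of that penalty but not all of it. The products should therefore lie above the reactant. The forecaster thought that the cyano and aryl groups would stabilize the developing pi system, and that the saddle point would still have to lie above the products.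

For the numbers, energies are given in electronic energy at ωB97M-V/def2-TZVP//B3LYP-D3(BJ)/def2-SVP in the gas phase, unless something else is named, and a barrier is counted from the reactant at its lowest located minimum. The calculation gives this step a 39.8 kcal/mol barrier in electronic energy above the reactant at its lowest located minimum at ωB97M-V/def2-TZVP//B3LYP-D3(BJ)/def2-SVP in the gas phase.

The blind forecast of 29.0 kcal/mol for the barrier in electronic energy above the reactant at its lowest located minimum at ωB97M-V/def2-TZVP//B3LYP-D3(BJ)/def2-SVP in the gas phase was 10.8 kcal/mol too low.

A further starting point is the end of the path itself, and there the step shows a 39.8 kcal/mol barrier in electronic energy above the minimum at the reactant end of the path at ωB97M-V/def2-TZVP//B3LYP-D3(BJ)/def2-SVP in the gas phase.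

Now the level of theory. On the geometries optimised at B3LYP-D3(BJ)/def2-SVP, the saddle point's and those of the minima on both sides, the barrier in electronic energy above the reactant at its lowest located minimum in the gas phase comes to 32.9 kcal/mol at B3LYP-D3(BJ)/def2-SVP, 33.2 kcal/mol at B3LYP/6-31G(d), 31.4 kcal/mol at B3LYP-D3(BJ)/def2-TZVP and 39.8 kcal/mol at ωB97M-V/def2-TZVP. Two of these levels can be set beside the geometry's own. Set against B3LYP-D3(BJ)/def2-SVP, B3LYP/6-31G(d)//B3LYP-D3(BJ)/def2-SVP moves the barrier, counted from the reactant at its lowest located minimum, by 0.3 kcal/mol, which counts as about the same, both in electronic energy in the gas phase. Set against B3LYP-D3(BJ)/def2-SVP, B3LYP-D3(BJ)/def2-TZVP//B3LYP-D3(BJ)/def2-SVP lowers the barrier, counted from the reactant at its lowest located minimum, by 1.5 kcal/mol, both in electronic energy in the gas phase.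

Last comes the place where the step leads. The step has a reaction energy of 14.2 kcal/mol in electronic energy between the minima at the two ends of the path at ωB97M-V/def2-TZVP//B3LYP-D3(BJ)/def2-SVP in the gas phase. It also shows a reaction energy of 8.7 kcal/mol in electronic energy between the minima at the two ends of the path at B3LYP-D3(BJ)/def2-SVP in the gas phase. The step comes with a reaction energy of 18.5 kcal/mol in electronic energy between the separate, relaxed molecules of the two sides at ωB97M-V/def2-TZVP//B3LYP-D3(BJ)/def2-SVP in the gas phase.

The blind forecast of 12.0 kcal/mol for the reaction energy in electronic energy between the separate, relaxed molecules of the two sides at ωB97M-V/def2-TZVP//B3LYP-D3(BJ)/def2-SVP in the gas phase was 6.5 kcal/mol too low.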